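The two channels share their reactants, `N[O:9][CH3:1]` and `C[C:2](C)=[CH:4]O`, and they share what must happen to two bonds. In the molecule that holds C1, this methyl carbon is bonded to O9, and O9 carries the amino group; C1-O9 breaks in both channels. In the other molecule, C2 carries two methyl groups, C4 carries the hydroxyl group and a hydrogen, and the two carbons are joined by a double bond; C2-C4 drops to a single bond in both channels. The fork lies in which of these carbons bonds to C1 and which to O9.

Channel 1 is drawn as `N[O:9][CH3:1].C[C:2](C)=[CH:4]O>>C[C:2](C)([O:9]N)[C@H:4](O)[CH3:1]`: C1-C4 forms and O9-C2 forms. Its product, `[CH3:1][C@@H:4](O)[C:2](C)(C)[O:9]N`, has O9 on C2, beside the two methyl groups, and C1 as a methyl group on C4, beside the hydroxyl group. Channel 2 is drawn as `N[O:9][CH3:1].C[C:2](C)=[CH:4]O>>C[C:2](C)([C@@H:4](O)[O:9]N)[CH3:1]`: C1-C2 forms and O9-C4 forms. Its product, `C[C:2](C)([CH3:1])[C@@H:4](O)[O:9]N`, has three methyl groups on C2, and C4 carries both the hydroxyl group and O9. In each channel the reacting atoms form a ring of four atoms at the transition state.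

Throughout what follows, by bond order is meant the Wiberg bond order in the IAO basis, by charge the IAO charge, at B3LYP-D3(BJ)/def2-SVP on the data set's geometries. How high does each saddle point stand? Of the two new bonds in a channel, which has come further there? What charges do the reacting atoms bear, and where do the channels part in them?

On energies: what follows is electronic energy at B3LYP-D3/TZVP in the gas phase wherever nothing else is named, with each barrier counted from the separate reactants, each as the data set optimised it on its own.

The energies are the RGD1 data set's own, at B3LYP-D3/TZVP; the set assigned each saddle point to its reaction with a trained classifier and reports no path followed from any of them at a DFT level; bond orders and charges are ours, at B3LYP-D3(BJ)/def2-SVP on the data set's geometries.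

Take channel 1 at its saddle point. For its two new bonds, at the transition state of channel 1, C1-C4 and O9-C2 are about equally far along. Set against the bond that breaks, at the transition state of channel 1, O9-C2 is less advanced than C1-O9. The calculation gives a barrier of 64.5 kcal/mol in electronic energy at B3LYP-D3/TZVP in the gas phase (above the separate reactants, each as the data set optimised it on its own) on channel 1.

Channel 2 has two new bonds of its own: at the transition state of channel 2, O9-C4 and C1-C2 are about equally far along. For this saddle point there is a barrier of 63.5 kcal/mol in electronic energy at B3LYP-D3/TZVP in the gas phase (above the separate reactants, each as the data set optimised it on its own) on channel 2.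

Set side by side, the barrier in electronic energy at B3LYP-D3/TZVP in the gas phase (above the separate reactants, each as the data set optimised it on its own) of channel 2 lies 1.1 kcal/mol below that of channel 1.

No winner is named among these channels: the data set holds further channels from this reactant that are not told here.

What, then, sets the two saddle points apart? On their position, the transition state is central in both channels. On the bonds as a group, the two channels are about the same in the mean share of their change in bond order that the three forming and breaking bonds have made and the synchronicity, all at the transition state. Turning to the products: the reaction energy in electronic energy at B3LYP-D3/TZVP in the gas phase (between the molecules of the two sides, each as the data set optimised it on its own) on channel 1, -25.2 kcal/mol, is higher than that on channel 2, -33.3 kcal/mol.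

The charges remain. The atoms of the bond that breaks come next: the charge on C1 at the transition state of channel 1, -0.36 e, is more negative than that at the transition state of channel 2, -0.31 e, and the charge on O9 at the transition state of channel 1, -0.38 e, is more negative than that at the transition state of channel 2, -0.35 e. At the two carbons of the double bond, channel 1 shows a charge of 0.12 e on C2 at the transition state of channel 1 and a charge of 0.03 e on C4. At the same two carbons, channel 2 shows a charge of 0.19 e on C4 at the transition state of channel 2 and a charge of -0.07 e on C2.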